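Which bonds have to be made, and which broken, in this step? Here it is: `C[C:6]#[N+:4][CH2-:8].C[C:1]#[C:2]c1ccccc1F>>C[C:6]1=[N:4][CH2:8][C:1](C)=[C:2]1c1ccccc1F`. As drawn, from left to right, this step is a 1,3-dipolar cycloaddition of a nitrile ylide to an alkyne. You need two new bonds, C6-C2 and C8-C1, and none breaks. What are you looking at on the left? One molecule, `C[C:6]#[N+:4][CH2-:8]`, is the nitrile ylide. In it, C6 carries a methyl group and is triply bonded to N4, which carries the formal positive charge. N4 is also bonded to C8, a methylene end with the formal negative charge. The other molecule, `C[C:1]#[C:2]c1ccccc1F`, is the alkyne. Its C1 carries a methyl group, and its C2 carries a benzene ring with fluorine on the ring carbon next to the point of attachment. And on the right? The product, `C[C:6]1=[N:4][CH2:8][C:1](C)=[C:2]1c1ccccc1F`, is a five-membered ring that runs C6, N4, C8, C1, C2 and back to C6, and it has no formal charges. The triple bond of the ylide appears in this ring as a carbon-nitrogen double bond. C2-C1, triple in the alkyne, is drawn double in the ring.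

The two levels differ in how the energy is computed, not in the structures: the geometries are those of B3LYP-D3(BJ)/def2-SVP; reaction energies are differences between the separate, relaxed molecules of the two sides; all energies are electronic energies in the gas phase. This step's reaction energy is -91.1 kcal/mol at B3LYP-D3(BJ)/def2-SVP and -95.9 kcal/mol at ωB97M-V/def2-TZVP: the reaction energy shifts by -4.8 kcal/mol. Among the 296 steps counted for this class, the shift has a median of -2.9 kcal/mol, eight of ten from -4.5 kcal/mol to -2.2 kcal/mol; this step is among those counted and lies under that span. With a further step of this class in hand, the class's rule gives that step's reaction energy at ωB97M-V/def2-TZVP as the one at B3LYP-D3(BJ)/def2-SVP less 2.9 kcal/mol, give or take 1.6 kcal/mol, that span's farthest reach from its median; the margin tells how well the one level can stand in for the other in this class, not how accurate either is. On this step: -91.1 kcal/mol less 2.9 kcal/mol gives -94.0 kcal/mol; the calculation at ωB97M-V/def2-TZVP has -95.9 kcal/mol; the difference, 1.9 kcal/mol, is outside the margin.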